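Bonds to make and break in `C1CC1[C:5]#[CH:2].C[BH:6]C>>C[B:6](C)/[CH:2]=[CH:5]/C1CC1`: C2-B6 and C5-H6 to make, B6-H6 to break. The step drawn here, read from left to right, is a hydroboration of an alkyne by a free monomeric borane, boron and hydrogen adding to one side over four centres.

The left side holds two molecules. `[CH:2]#[C:5]C1CC1` is ethynylcyclopropane, a terminal alkyne: C2 is the end carbon of the triple bond and bears one hydrogen, and C5 is the inner carbon and bears the three-membered ring. `C[BH:6]C` is dimethylborane, in which B6 bears two methyl groups along with H6, its one hydrogen. The right side holds one molecule, `C[B:6](C)/[CH:2]=[CH:5]/C1CC1`, an alkenylborane. There, the new bond C2-B6 joins the boron to the end carbon, and the new bond C5-H6 puts a second hydrogen on the alkene, on the ring-bearing carbon. B6-H6 is gone. C2-C5, triple on the left, is drawn double on the right. Across that double bond, B6 and the ring are drawn on opposite sides, with H6 on the same side as B6.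

Both reaction energies are taken between the separate, relaxed molecules of the two sides, the reactant side's energy being taken off the product side's; energies, geometries and harmonic frequencies alike come from B3LYP-D3(BJ)/def2-SVP, gas phase; the class is one in which two molecules become one; each species counts as an ideal gas at 1 atm, 298.15 K. For this step the calculation gives a reaction energy of -55.9 kcal/mol in electronic energy and of -40.3 kcal/mol in free energy: its correction is +15.6 kcal/mol. By itself the entropy term is +11.6 kcal/mol: of two molecules' translation and rotation only one molecule's is left in the product; zero-point energy and thermal enthalpy make up the other +4.0 kcal/mol of the correction. For the 22,021 computed steps of whatever class in which two molecules become one, the largest with 28 non-hydrogen atoms, the corrections centre on a median of +18.1 kcal/mol, with four in five between +16.1 kcal/mol and +19.7 kcal/mol; so a step of no known class is estimated by its electronic reaction energy plus 18.1 kcal/mol, with 2.0 kcal/mol as the margin. That margin comes from the classes counted, most of them cycloadditions, and does not hold for every class: many steps that join two molecules add only about 15 kcal/mol. +15.4 kcal/mol is the median correction of 104 counted steps of this one class; four in five of them lie from +13.8 kcal/mol to +16.6 kcal/mol; the step told here stands inside that range. With the class known, add 15.4 kcal/mol to a further step's electronic reaction energy to get the one in free energy, with a margin of 1.6 kcal/mol, as far as that range reaches from the median; it is the correction's spread that the margin measures: how accurate the reaction energy is at this level is another matter. For this step the count of molecules alone leads to -37.8 kcal/mol, the calculation to -40.3 kcal/mol: a gap of 2.5 kcal/mol, outside the count's margin of 2.0 kcal/mol. With the class's median instead, -55.9 kcal/mol plus 15.4 kcal/mol makes -40.5 kcal/mol, 0.2 kcal/mol away from the computed -40.3 kcal/mol, inside the class's margin of 1.6 kcal/mol; here the class's rule comes nearer.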